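`C/[N:1]=[N+:2](\C)[N-:8]C(=O)C(F)(F)F.Br[C:5]#[CH:4]`

The N1-N2-N8 chain of `C/[N:1]=[N+:2](\C)[N-:8]C(=O)C(F)(F)F` bears a methyl group on N1, a methyl group on N2 and a trifluoroacetyl group on N8; formally, N2 is positive and N8 negative. Its partner `Br[C:5]#[CH:4]` has bromine on C5 and hydrogen on C4. The acetyl member, `CC(=O)[N-:8]/[N+:2](C)=[N:1]/C`, carries the same chain and the same methyl groups, with an acetyl group on N8. The reaction as drawn is `C/[N:1]=[N+:2](\C)[N-:8]C(=O)C(F)(F)F.Br[C:5]#[CH:4]>>C[N:1]1[N:2](C)[N:8](C(=O)C(F)(F)F)[C:5](Br)=[CH:4]1`. Two bonds form, N1-C4 and N8-C5, N1-N2 drops to a single bond, and C4-C5 drops from a triple to a double bond. The product `C[N:1]1[CH:4]=[C:5](Br)[N:8](C(=O)C(F)(F)F)[N:2]1C` contains a ring of five atoms, and the acetyl member gives `CC(=O)[N:8]1[C:5](Br)=[CH:4][N:1](C)[N:2]1C`. The varied group stands on N8, an atom that gains a bond. Its carbonyl carbon links N8 to the trifluoromethyl group in one member and to the methyl group in the other.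

The forecaster reasoned that the trifluoromethyl group would drain charge from N8 and from the whole dipole. It reasoned that the filled orbital of the dipole would then lie lower, which would weaken its interaction with the empty orbital of the alkyne. The forecaster expected the dipole to be stabilised in its ground state as well, and it thought that distorting the dipole would need more energy. The forecaster concluded that the acetyl member would have the lower barrier, and it also guessed a figure for the gap.

Barriers are counted from the separated molecules; unless something else is named they are given in electronic energy, in the gas phase, at ωB97M-V/def2-TZVP//B3LYP-D3(BJ)/def2-SVP. The blind forecast that the acetyl member would have the lower barrier holds: the barrier in electronic energy above the separated molecules at ωB97M-V/def2-TZVP//B3LYP-D3(BJ)/def2-SVP in the gas phase for the trifluoroacetyl member, 13.6 kcal/mol, is higher than that for the acetyl member, 12.2 kcal/mol. On the size of the difference, the blind forecast of 2.0 kcal/mol for the gap by which the acetyl member would lie below the other, both barriers taken in electronic energy above the separated molecules at ωB97M-V/def2-TZVP//B3LYP-D3(BJ)/def2-SVP in the gas phase, came out 0.6 kcal/mol too large, which counts as a hit. In the calculation, the barrier in electronic energy above the separated molecules at ωB97M-V/def2-TZVP//B3LYP-D3(BJ)/def2-SVP in the gas phase of the acetyl member lies 1.4 kcal/mol below that of the trifluoroacetyl member.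

The bond to ask about at the transition state is N8-C5, the one that closes onto the varied site. N8-C5 at the transition state of the acetyl member, 2.32 Å, is longer than that bond at the transition state of the trifluoroacetyl member, 2.28 Å. Each member also sets its two forming bonds side by side. N8-C5 at the transition state of the trifluoroacetyl member, 2.28 Å, is longer than N1-C4, 2.10 Å, and N1-C4 at the transition state of the acetyl member, 2.10 Å, is shorter than N8-C5, 2.32 Å. Progress along the bonds needs a measure: by bond order is meant the Wiberg bond order in the IAO basis, at B3LYP-D3(BJ)/def2-SVP. The two members are about the same in the N1-C4 distance, the share of its change in bond order that N1-C4 has made and the share of its change in bond order that N8-C5 has made, all at the transition state. The transition state is early in both members. The end of the step is a matter of reaction energy: the reaction energy in electronic energy between the separate, relaxed molecules of the two sides at ωB97M-V/def2-TZVP//B3LYP-D3(BJ)/def2-SVP in the gas phase for the trifluoroacetyl member, -62.8 kcal/mol, is higher than that for the acetyl member, -66.1 kcal/mol. The geometry's own level supplies a second pair of barriers: the barrier in electronic energy above the separated molecules at B3LYP-D3(BJ)/def2-SVP in the gas phase for the acetyl member, 6.6 kcal/mol, is lower than that for the trifluoroacetyl member, 7.8 kcal/mol.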